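The forecaster thought first of an allyl frame with a hydroperoxy group hopping from one terminus to the other. The drawn structures say this much: the reactant is `C/[CH:6]=[C:9](\C)[CH:8](C)[O:7]O` and the product is `C[CH:6]([O:7]O)/[C:9](C)=[CH:8]\C`. Between the two pictures C6-O7 forms and C8-O7 breaks. The double bond drawn at C9-C6 in the reactant drops to a single bond in the product. The bond C8-C9 rises to a double bond. The four reacting atoms, C6, C9, C8 and O7, close a ring of four at the saddle point.

The forecaster reasoned that one oxygen bridging both termini of a three-carbon frame in so small a ring should be poorly stabilised. It thought the oxygen lone pairs could help only somewhat, and it thought the outer oxygen of the hydroperoxy group would sit too far off to help. No cheap channel was expected, so the forecaster concluded that the barrier should be high.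

On the look of the saddle point, the forecaster argued that each terminus carries one methyl group and that the middle carbon carries one on both sides of the arrow. To the forecaster the two sides should be the same kind of secondary allylic hydroperoxide, differing only at the double bond, so it expected next to no energy difference between them. With no pull to either side, the transition state should be central. The two bonds to oxygen would then be stretched by equal amounts, well beyond an ordinary single bond. The forecaster reasoned that the methyl groups would support the two termini about equally.

Now the geometry from the calculation. The saddle point shows lengths of 2.22 Å for C6-O7 and 2.22 Å for C8-O7 at the transition state. To judge how much bonding is left there, a convention is needed: charges are IAO charges and bond orders are Wiberg bond orders in the IAO basis, at B3LYP-D3(BJ)/def2-SVP on the data set's geometries. The oxygen keeps a bond order of 0.35 for C6-O7 at the transition state and a bond order of 0.35 for C8-O7. The carbon frame has a bond order of 1.42 for C9-C6 and a bond order of 1.42 for C8-C9. The calculation also gives O7 with a charge of -0.38 e. On the share of change in each bond: C6-O7 has made 37% of its change in bond order, and C8-O7 has made 65% of its change in bond order. For the pair, on average the two forming and breaking bonds stand at 51% of their change in bond order.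

Next the energies, and a word on how they are counted: what follows is electronic energy at B3LYP-D3/TZVP in the gas phase wherever nothing else is named, with each barrier counted from the reactant as the data set optimised it on its own. The energies are the RGD1 data set's own, at B3LYP-D3/TZVP; the set assigned the saddle point to this reaction with a trained classifier and reports no path followed from it at a DFT level; bond orders and charges are ours, at B3LYP-D3(BJ)/def2-SVP on the data set's geometries. The calculation gives a 46.1 kcal/mol barrier in electronic energy at B3LYP-D3/TZVP in the gas phase (above the reactant as the data set optimised it on its own). The balance between the two sides is a -0.8 kcal/mol reaction energy in electronic energy at B3LYP-D3/TZVP in the gas phase (between the molecules of the two sides, each as the data set optimised it on its own). For the way back the calculation gives a 46.9 kcal/mol reverse barrier in electronic energy at B3LYP-D3/TZVP in the gas phase (above the product as the data set optimised it on its own).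

That leaves the items one by one. On the height of the barrier: the blind forecast of 43.0 kcal/mol for the barrier in electronic energy at B3LYP-D3/TZVP in the gas phase (above the reactant as the data set optimised it on its own) was 3.1 kcal/mol too low. On the forming bond: the blind forecast of 2.05 Å for C6-O7 at the transition state was 0.17 Å too short. On the breaking bond: the forecast of 2.05 Å for C8-O7 was 0.17 Å too short. On the position of the saddle point: the blind forecast that the transition state would be central holds: the saddle point is central.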